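`Clc1cccc([C:7]2=[C:6](Cl)[C:4](=[O:2])[C:10](=[O:5])[O:9]2)c1`

The bonds to watch are O9-C10 and C10-C4, and no pair of atoms that starts apart ends up bonded: `Clc1cccc([C:7]2=[C:6](Cl)[C:4](=[O:2])[C:10](=[O:5])[O:9]2)c1>>[O+:5]#[C-:10].Clc1cccc([C:7](=[O:9])[C:6](Cl)=[C:4]=[O:2])c1`.

The step drawn here, read from left to right, is a loss of carbon monoxide from a furan-2,3-dione to an alpha-oxoketene.

The reactant is a five-membered ring of four carbons and one oxygen. Going round it, O9 is joined to C7, C7 carries a double bond to C6, C6 is joined to C4, C4 to C10, and C10 back to O9. Two neighbouring ring carbons are carbonyl carbons: C4 bears O2 and C10 bears O5. C6 bears a chlorine atom, and C7 bears a phenyl ring with a chlorine at its meta position. No ring atom carries hydrogen.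

The fragment that leaves is C10 with O5. C10 has just two neighbours besides O5, namely O9 and C4, so breaking O9-C10 and C10-C4 releases it as a molecule of two atoms, in which the C10-O5 bond rises to a triple bond. Both breaks fall in this one step, and the five-membered ring is gone. What remains is an open chain running from O9 through C7, C6 and C4 to O2. In it O9-C7 rises to a double bond, which makes C7 a ketone carbon still bearing its aryl ring. C6-C7 drops to a single bond, and C4-C6 rises to a double bond. C6 keeps its chlorine, and C4 now stands between two double bonds, one to C6 and one to O2, the ketene unit.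

Electronic energies in the gas phase, barriers from the reactant at its lowest located minimum; both levels on geometries from B3LYP-D3(BJ)/def2-SVP. Between B3LYP-D3(BJ)/def2-SVP and B3LYP-D3(BJ)/def2-TZVP this step's barrier moves by -3.7 kcal/mol: from 34.9 kcal/mol to 31.2 kcal/mol. Of its class 219 steps are computed alike: for them that move has a median of -3.4 kcal/mol, and eight of ten lie between -4.3 kcal/mol and -2.9 kcal/mol: this step lies inside that span. The barrier at B3LYP-D3(BJ)/def2-SVP with the class's median added came within 0.9 kcal/mol of the barrier at B3LYP-D3(BJ)/def2-TZVP in eight of ten or more of these steps: allow for as much on a next step of the class. On this step itself 34.9 kcal/mol with the median added gives 31.5 kcal/mol, 0.3 kcal/mol from the 31.2 kcal/mol at B3LYP-D3(BJ)/def2-TZVP: within that allowance.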